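Let us start with what is drawn on the board. The diene `[CH2:4]=[CH:5][C:7](=[CH2:6])C(F)(F)F` carries a trifluoromethyl group on C7, an inner carbon, and its two ends C4 and C6 are plain methylene groups. The partner `CC(=O)/[CH:2]=[CH:9]/Cl` has an acetyl group on C2 and a chlorine on C9. Two bonds form: C4-C2 closes on the acetyl side, and C6-C9 closes on the chlorine side. C5-C7 rises to a double bond, while C4-C5, C6-C7 and C2-C9 drop to single bonds, and what we get is a six-membered carbon ring, `CC(=O)[C@@H]1CC=C(C(F)(F)F)C[C@H]1Cl`. The reacting atoms form a ring of six at the saddle point, endo, with the diene s-cis.

How high would we put the climb from the drawings alone? The forecaster reasoned that the acetyl group makes the alkene a good acceptor. It thought that the trifluoromethyl group takes electron density out of the diene, so the diene should be a poorer partner than an unsubstituted one. It also expected the cost of bringing the diene into its cisoid form to count in the barrier. For the reaction energy, the forecaster reasoned that two pi bonds are traded for two sigma bonds, which should release much energy. It expected the two neighbouring substituents on the new ring to take some of that back.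

Now we need a convention: barriers are counted from the separated molecules; unless something else is named they are given in electronic energy, in the gas phase, at ωB97M-V/def2-TZVP//B3LYP-D3(BJ)/def2-SVP. With that fixed, the saddle point stands at a barrier of 16.1 kcal/mol in electronic energy above the separated molecules at ωB97M-V/def2-TZVP//B3LYP-D3(BJ)/def2-SVP in the gas phase. On the height of this climb, the blind forecast of 22.0 kcal/mol for the barrier in electronic energy above the separated molecules at ωB97M-V/def2-TZVP//B3LYP-D3(BJ)/def2-SVP in the gas phase was 5.9 kcal/mol too high. The blind forecast of -36.0 kcal/mol for the reaction energy in electronic energy between the separate, relaxed molecules of the two sides at ωB97M-V/def2-TZVP//B3LYP-D3(BJ)/def2-SVP in the gas phase was 15.1 kcal/mol too high.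

Next we walk through the kinds of energy. As a start, going from electronic energy to electronic energy with zero-point energy at B3LYP-D3(BJ)/def2-SVP in the gas phase raises the barrier, counted from the separated molecules, by 1.5 kcal/mol. One step on, going from electronic energy to enthalpy at B3LYP-D3(BJ)/def2-SVP in the gas phase moves the barrier, counted from the separated molecules, by 0.8 kcal/mol, which counts as about the same. With the entropy term included we arrive at a barrier of 31.2 kcal/mol in free energy (harmonic, 1 atm) above the separated molecules at ωB97M-V/def2-TZVP//B3LYP-D3(BJ)/def2-SVP in the gas phase. The treatment of low modes after Grimme gives each vibration an entropy between that of a harmonic oscillator and that of a free rotor, closer to the rotor the softer the vibration is, while zero-point energy and enthalpy stay harmonic. Treated that way, the same saddle point has a barrier of 32.1 kcal/mol in free energy (low modes after Grimme, 1 atm) above the separated molecules at ωB97M-V/def2-TZVP//B3LYP-D3(BJ)/def2-SVP in the gas phase. At the other standard state we write down a barrier of 30.2 kcal/mol in free energy (low modes after Grimme, 1 M) above the separated molecules at ωB97M-V/def2-TZVP//B3LYP-D3(BJ)/def2-SVP in the gas phase.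

Last, we keep the geometries and change the level: the barrier in electronic energy above the separated molecules in the gas phase, always with the saddle point and the minima on both sides as optimised at B3LYP-D3(BJ)/def2-SVP, comes to 9.2 kcal/mol at B3LYP-D3(BJ)/def2-SVP, 9.2 kcal/mol at B3LYP-D3(BJ)/6-31G(d), 13.4 kcal/mol at M06-2X/6-311+G(d,p), 15.8 kcal/mol at ωB97X-D/6-311+G(d,p) and 16.1 kcal/mol at ωB97M-V/def2-TZVP. Against the geometry's own level, in electronic energy in the gas phase, the change from B3LYP-D3(BJ)/def2-SVP to M06-2X/6-311+G(d,p)//B3LYP-D3(BJ)/def2-SVP raises the barrier, counted from the separated molecules, by 4.2 kcal/mol. Likewise, in electronic energy in the gas phase, the change from B3LYP-D3(BJ)/def2-SVP to ωB97X-D/6-311+G(d,p)//B3LYP-D3(BJ)/def2-SVP raises the barrier, counted from the separated molecules, by 6.7 kcal/mol.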